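In `C[C:5](C)([NH2:2])[CH2:6][O:3]O` the amino nitrogen N2 sits on the carbon C5, which also carries two methyl groups, and the hydroperoxy oxygen O3 sits on the neighbouring methylene carbon C6. In the product `C[C:5](C)([O:3]O)[CH2:6][NH2:2]` the two groups have changed places. Two bonds form, C6-N2 and C5-O3, and two bonds break, C6-O3 and C5-N2. The reacting atoms N2, C5, C6 and O3 make a ring of four atoms at the transition state. Which other reactions change the same bonds?

What makes these reactions one class: C6-N2 and C5-O3 form, and C6-O3 and C5-N2 break; one reactant molecule; the RGD1 data set, computed anew at B3LYP-D3(BJ)/def2-SVP. Nothing else is shared by rule. The numbers of the class are counted over the 52 reactions of this class from the RGD1 data set that we have computed anew, each with a path of our own that joins its two ends.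

How high is the barrier of this exchange, and what can be said of it from such a set alone? An energy needs its convention, and here energies are given in electronic energy at ωB97M-V/def2-TZVP//B3LYP-D3(BJ)/def2-SVP in the gas phase, unless something else is named, and a barrier is counted from the minimum at the reactant end of the path.

How close does the set come when it is asked about one of its own? The test over the set yields a mean absolute error of 4.8 kcal/mol for the card's own estimate of the barrier in electronic energy (the median of the other members), each member left out in turn. As a count of the near hits, for 31% of the members the left-out estimate lies within two kcal/mol of the calculated barrier.

Where does the set itself lie? Its anchor is a median barrier of the class of 80.5 kcal/mol in electronic energy above the minimum at the reactant end of the path. Toward the upper end of the set stands a 90th-percentile barrier of the class of 88.6 kcal/mol.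

What does that say for the amino hydroperoxide at hand? Held against the later result, the class card's estimate of 80.6 kcal/mol for the barrier in electronic energy above the minimum at the reactant end of the path at ωB97M-V/def2-TZVP//B3LYP-D3(BJ)/def2-SVP in the gas phase, made without this reaction, came out 5.2 kcal/mol too high.

What are this reaction's own energies? The path through the four-atom ring has a 75.4 kcal/mol barrier in electronic energy above the minimum at the reactant end of the path at ωB97M-V/def2-TZVP//B3LYP-D3(BJ)/def2-SVP in the gas phase. Between reactant and product the calculation finds a reaction energy of -2.2 kcal/mol in electronic energy between the minima at the two ends of the path at ωB97M-V/def2-TZVP//B3LYP-D3(BJ)/def2-SVP in the gas phase.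

The geometry of the saddle point is the next question. How long are the two bonds to nitrogen in the set? The statistics hold a median C6-N2 length of 1.69 Å at the transition states of the class and a median C5-N2 length of 1.68 Å. The spread of the forming bond is marked by a 90th-percentile C6-N2 length of 2.26 Å.

How do the length estimates do for the nitrogen of this reaction? For the forming bond, the class card's estimate of 1.69 Å for C6-N2 at the transition state, made without this reaction, came out 0.10 Å too long. For the breaking bond, the class card's estimate of 1.68 Å for C5-N2 at the transition state, made without this reaction, came out 0.03 Å too short.

And for the oxygen? For the bond to C5, the class card's estimate of 2.27 Å for C5-O3 at the transition state, made without this reaction, came out 0.16 Å too short. For the bond to C6, the class card's estimate of 2.32 Å for C6-O3 at the transition state, made without this reaction, came out 0.03 Å too long.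

The optimised saddle point itself has C6-N2 at 1.59 Å and C5-O3 at 2.43 Å and C6-O3 at 2.29 Å and C5-N2 at 1.71 Å at the transition state. Of the two distances from O3, C6-O3 at the transition state, 2.29 Å, is shorter than C5-O3, 2.43 Å.

How far has each bond come at that point? To speak of progress, the bond orders are of Wiberg's kind, in the IAO basis, at B3LYP-D3(BJ)/def2-SVP. On the side of the nitrogen, C6-N2 is further along than C5-N2 at the transition state. On the side of the oxygen, at the transition state, C6-O3 is further along than C5-O3. As for where the saddle point lies along the path, the transition state is central.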